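`C[C:8]#[N+:6][N-:9]c1ccccc1.C[C:2]#[C:3]C=O`

Notes to self on what "the barrier" means for this cycloaddition. Bonds to be made: C8-C3 forms and N9-C2 forms, joining `C[C:8]#[N+:6][N-:9]c1ccccc1` to `C[C:2]#[C:3]C=O`. Nothing is cut outright. The product `C[c:8]1[n:6][n:9](-c2ccccc2)[c:2](C)[c:3]1C=O` holds a five-membered ring with two neighbouring nitrogens; the phenyl group stays on N9, the aldehyde group stays on C3, and both C8 and C2 keep their methyl groups.

Questions before any number goes down. How high is the saddle point above the two free molecules? How does that height change with the kind of energy I quote? Which correction moves it, and which way?

Convention for these notes: what follows is electronic energy at ωB97M-V/def2-TZVP on geometries from B3LYP-D3(BJ)/def2-SVP in the gas phase wherever nothing else is named, with each barrier counted from the separated molecules.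

Starting with the bare value, the calculation finds a 2.2 kcal/mol barrier in electronic energy above the separated molecules at ωB97M-V/def2-TZVP//B3LYP-D3(BJ)/def2-SVP in the gas phase.

Next layer is zero-point energy. Zero-point energy is the vibrational energy a molecule keeps even in its lowest quantum state, summed over all its modes. With that included, going from electronic energy to electronic energy with zero-point energy at B3LYP-D3(BJ)/def2-SVP in the gas phase raises the barrier, counted from the separated molecules, by 1.1 kcal/mol. The saddle point then stands at a 3.2 kcal/mol barrier in electronic energy with zero-point energy above the separated molecules at ωB97M-V/def2-TZVP//B3LYP-D3(BJ)/def2-SVP in the gas phase.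

Then the thermal terms. For this step going from electronic energy to enthalpy at B3LYP-D3(BJ)/def2-SVP in the gas phase moves the barrier, counted from the separated molecules, by 0.4 kcal/mol, which counts as about the same. Quoted that way, the computed value is a 2.6 kcal/mol barrier in enthalpy above the separated molecules at ωB97M-V/def2-TZVP//B3LYP-D3(BJ)/def2-SVP in the gas phase.

Now the step to free energy, where two molecules become one saddle point. What does that do to the number? Here going from electronic energy to free energy (harmonic, 1 atm) at B3LYP-D3(BJ)/def2-SVP in the gas phase raises the barrier, counted from the separated molecules, by 15.0 kcal/mol. The result is a 17.2 kcal/mol barrier in free energy (harmonic, 1 atm) above the separated molecules at ωB97M-V/def2-TZVP//B3LYP-D3(BJ)/def2-SVP in the gas phase.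

Standard state comes next. On changing it, going from electronic energy to free energy (harmonic, 1 M) at B3LYP-D3(BJ)/def2-SVP in the gas phase raises the barrier, counted from the separated molecules, by 13.1 kcal/mol, and I get a 15.3 kcal/mol barrier in free energy (harmonic, 1 M) above the separated molecules at ωB97M-V/def2-TZVP//B3LYP-D3(BJ)/def2-SVP in the gas phase.

Last check: does the handling of the low modes matter for this saddle point? At the changed standard state that treatment leaves a 15.3 kcal/mol barrier in free energy (low modes after Grimme, 1 M) above the separated molecules at ωB97M-V/def2-TZVP//B3LYP-D3(BJ)/def2-SVP in the gas phase. Back at the original standard state it yields a 17.2 kcal/mol barrier in free energy (low modes after Grimme, 1 atm) above the separated molecules at ωB97M-V/def2-TZVP//B3LYP-D3(BJ)/def2-SVP in the gas phase.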